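The forecaster thought at once of a formyl group hopping from one end of a propargyl unit to the other. The structures say as much. The reactant is `O=[CH:8][C@H:6](CO)[C:1]#[CH:2]` and the product is `O=[CH:8][CH:2]=[C:1]=[CH:6]CO`. In the reactant the aldehyde carbon C8 is bonded to C6, the carbon that also carries the hydroxymethyl group and the alkyne. In the product C8 is bonded to C2, the former terminal alkyne carbon. C6-C8 breaks and C8-C2 forms. C6-C1 rises to a double bond, C1-C2 drops to a double bond, and the product is an allene with the aldehyde at one terminus. The four reacting atoms C8, C6, C1 and C2 form a ring of four at the saddle point.

The forecaster reasoned that with one single bond lost and one made, C8 would have to bridge C6 and C2 at roughly equal distances. It reasoned that a carbon shift with no lone pair to relay it should be costly, since the migrating carbon would be held only weakly by either neighbour. The forecaster argued that the linear alkyne would keep C6 and C2 apart and should add to the cost. The forecaster thought the carbonyl could take up whatever odd electron or charge gathers on C8, so that the barrier should be somewhat below that of a plain alkyl shift. The hydroxymethyl group was expected to be a spectator. The forecaster judged that the driving force would be small, because the lost triple bond should be roughly repaid by the aldehyde sitting next to the new allene. The forecaster concluded that the transition state should be central. Both changing bonds were expected to be stretched to similar lengths, and the forming bond was guessed a touch longer because C2 would still be partly held in the alkyne geometry.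

Now the geometry from the calculation. It gives C6-C8 measuring 1.54 Å in the reactant as the data set optimised it, and the new bond appears as C8-C2 measuring 1.49 Å in the product as the data set optimised it. The saddle point shows lengths of 2.03 Å for C8-C2 and 2.06 Å for C6-C8 at the transition state.

A word on the electronic bookkeeping is needed next: bond orders are Wiberg bond orders in the IAO basis and charges are IAO charges, at B3LYP-D3(BJ)/def2-SVP on the data set's geometries. The calculation gives C8-C2 with a bond order of 0.42 at the transition state and C6-C8 with a bond order of 0.41. The carbon chain under the migrating group shows C6-C1 with a bond order of 1.32 and C1-C2 with a bond order of 2.23. On how far each has come: C8-C2 has made 38% of its change in bond order, and C6-C8 has made 59% of its change in bond order. For the pair, on average the two forming and breaking bonds stand at 48% of their change in bond order. The calculation also gives a synchronicity of 0.78 at the transition state. For the charge on the migrating carbon it gives 0.28 e on C8 in the reactant as the data set optimised it and 0.28 e on C8 at the transition state.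

How high is the saddle point? For the energies, what follows is electronic energy at B97-D3/def2-mSVP in the gas phase wherever nothing else is named, with each barrier counted from the reactant as the data set optimised it. The energies at B97-D3/def2-mSVP are those of the data set of Grambow, Pattanaik and Green; the set checked that the motion of the imaginary mode fits the bonds that change and reports no path followed down from the saddle point; bond orders, charges and any energy named at B3LYP-D3(BJ)/def2-SVP are ours, on the data set's geometries. The calculation gives a 47.1 kcal/mol barrier in electronic energy at B97-D3/def2-mSVP in the gas phase (above the reactant as the data set optimised it). For the balance between alkyne and allene it gives a reaction energy of -9.0 kcal/mol in electronic energy at B97-D3/def2-mSVP in the gas phase (between the two sides as the data set optimised them). The way back has a reverse barrier of 56.1 kcal/mol in electronic energy at B97-D3/def2-mSVP in the gas phase (above the product as the data set optimised it).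

That leaves the verdicts, item by item. On the barrier, the blind forecast of 52.0 kcal/mol for the barrier in electronic energy at B97-D3/def2-mSVP in the gas phase (above the reactant as the data set optimised it) came out 4.9 kcal/mol too high. On the forming bond, the blind forecast of 2.15 Å for C8-C2 at the transition state came out 0.12 Å too long, which counts as a hit. On the breaking bond, the forecast of 2.10 Å for C6-C8 came out 0.04 Å too long, which counts as a hit. On the look of the saddle point, the blind forecast that the transition state would be central holds: this is a central transition state. A second calculation, at the more reliable ωB97M-V/def2-TZVP//B3LYP-D3(BJ)/def2-SVP, gives this step a forward barrier of 55.5 kcal/mol and a reaction energy of -2.1 kcal/mol.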